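Notes on a pair of ring closures. Start from the drawings. The hydrogen member is `C/[C:1]([CH:6]=[CH2:8])=[CH:9]\N>>C[C:1]1=[CH:6][CH2:8][C@@H:9]1N`, the methyl member `C/[C:1]([CH:6]=[CH2:8])=[C:9](/C)N>>C[C:1]1=[CH:6][CH2:8][C@:9]1(C)N`. In both, the chain C9, C1, C6, C8 is a diene: C1 bears a methyl group, C9 bears the amino group, C8 is a plain methylene end. C9-C8 forms and gives a four-membered ring. C1-C9 and C6-C8 each drop to a single bond, and C1-C6 rises to a double bond. The one change sits on C9, an atom that gains a bond: hydrogen in one member, a methyl group in the other. In the methyl product C9 carries four non-hydrogen neighbours.

What would one expect from the structures alone? The forecaster reasoned that the amino group takes the outer place on C9, so that the added methyl group would be the inner one, turned toward C8. It thought that this inner group would disturb the reactant-side arrangements on the way to closure more than the transition state. It also argued that an extra alkyl group on a carbon entering a small ring should help closure, and that it would steady whatever partial charge or radical character C9 might take on. The forecaster judged the cost of building a ring carbon with both amine and methyl to be the lesser effect. It therefore expected the methyl member to react with the lower barrier.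

A word on conventions: what follows is electronic energy at ωB97M-V/def2-TZVP on geometries from B3LYP-D3(BJ)/def2-SVP in the gas phase wherever nothing else is named, with each barrier counted from the minimum at the reactant end of the path. As to which member it is, the blind forecast that the methyl member would have the lower barrier does not hold: the barrier in electronic energy above the minimum at the reactant end of the path at ωB97M-V/def2-TZVP//B3LYP-D3(BJ)/def2-SVP in the gas phase for the hydrogen member, 35.9 kcal/mol, is lower than that for the methyl member, 37.9 kcal/mol. For the size of the difference, the blind forecast of 2.0 kcal/mol for the gap by which the methyl member would lie below the other, both barriers taken in electronic energy above the minimum at the reactant end of the path at ωB97M-V/def2-TZVP//B3LYP-D3(BJ)/def2-SVP in the gas phase, came out 4.0 kcal/mol too large. Put as one number, the barrier in electronic energy above the minimum at the reactant end of the path at ωB97M-V/def2-TZVP//B3LYP-D3(BJ)/def2-SVP in the gas phase of the methyl member lies 2.0 kcal/mol above that of the hydrogen member.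

Now the transition states, in each of which the reacting atoms form a ring of four atoms. The changed group stands on C9. The bond to ask about is C9-C8, and in the optimised structures C9-C8 at the transition state of the hydrogen member, 2.14 Å, is shorter than that bond at the transition state of the methyl member, 2.20 Å. On position along the path, the transition state is central in both members. Where does each step end? In the calculation, the reaction energy in electronic energy between the minima at the two ends of the path at ωB97M-V/def2-TZVP//B3LYP-D3(BJ)/def2-SVP in the gas phase for the methyl member, 6.9 kcal/mol, is lower than that for the hydrogen member, 8.5 kcal/mol.

Finally, the geometry's own level, for a look at how the pair comes out there. The hydrogen member has a 35.9 kcal/mol barrier in electronic energy above the minimum at the reactant end of the path at B3LYP-D3(BJ)/def2-SVP in the gas phase for the hydrogen member. The methyl member has a 37.0 kcal/mol barrier in electronic energy above the minimum at the reactant end of the path at B3LYP-D3(BJ)/def2-SVP in the gas phase for the methyl member.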